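Which bonds have to be made and broken in `O=[C:2]1[CH:6]=[CH:3][C@H:4]1c1ccoc1>>O=[C:2]=[CH:6]/[CH:3]=[CH:4]/c1ccoc1`? You can read that off the drawing. C2-C4 breaks, and no new bond forms between atoms that were apart. C2-C6 rises to a double bond. C3-C4 rises to a double bond. C6-C3 drops to a single bond. The reactant holds a four-membered ring. The product is an open chain with a furan ring at its end. As drawn, from left to right, this step is an electrocyclic ring opening of a cyclobutenone to a vinylketene.

So what do you want to know? How high is the climb from the ring to the open chain? And one saddle point carries several correct numbers: which of them do you mean when you say "the barrier"?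

We need a convention before any energy. The setting, unless another is named: electronic energy, ωB97M-V/def2-TZVP//B3LYP-D3(BJ)/def2-SVP, the gas phase; a barrier is measured from the minimum at the reactant end of the path. On that footing the calculation finds a barrier in electronic energy above the minimum at the reactant end of the path at ωB97M-V/def2-TZVP//B3LYP-D3(BJ)/def2-SVP in the gas phase that comes to 24.2 kcal/mol.

Now change the kind of energy, one term at a time. Zero-point energy is the vibrational energy a molecule keeps even in its lowest vibrational state. With that term included, the step has a barrier in electronic energy with zero-point energy above the minimum at the reactant end of the path at ωB97M-V/def2-TZVP//B3LYP-D3(BJ)/def2-SVP in the gas phase that comes to 22.5 kcal/mol. What about enthalpy? You get a barrier in enthalpy above the minimum at the reactant end of the path at ωB97M-V/def2-TZVP//B3LYP-D3(BJ)/def2-SVP in the gas phase that comes to 22.5 kcal/mol. And free energy? Here you have a barrier in free energy (harmonic, 1 atm) above the minimum at the reactant end of the path at ωB97M-V/def2-TZVP//B3LYP-D3(BJ)/def2-SVP in the gas phase that comes to 22.6 kcal/mol. Treat the low modes separately and you read a barrier in free energy (low modes after Grimme, 1 atm) above the minimum at the reactant end of the path at ωB97M-V/def2-TZVP//B3LYP-D3(BJ)/def2-SVP in the gas phase that comes to 22.5 kcal/mol. Now the standard state. The harmonic treatment gives a barrier in free energy (harmonic, 1 M) above the minimum at the reactant end of the path at ωB97M-V/def2-TZVP//B3LYP-D3(BJ)/def2-SVP in the gas phase that comes to 22.6 kcal/mol. The treatment of the low modes gives a barrier in free energy (low modes after Grimme, 1 M) above the minimum at the reactant end of the path at ωB97M-V/def2-TZVP//B3LYP-D3(BJ)/def2-SVP in the gas phase that comes to 22.5 kcal/mol.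

You can run the same comparison on the level that produced the geometries. At B3LYP-D3(BJ)/def2-SVP in the gas phase, free energy (harmonic, 1 atm) in place of electronic energy lowers the barrier, counted from the minimum at the reactant end of the path, by 1.6 kcal/mol. At B3LYP-D3(BJ)/def2-SVP in the gas phase, free energy (low modes after Grimme, 1 M) in place of electronic energy lowers the barrier, counted from the minimum at the reactant end of the path, by 1.7 kcal/mol.

Next, keep the geometries fixed and swap the level. The barrier in electronic energy above the minimum at the reactant end of the path in the gas phase, always with the saddle point and the minima on both sides as optimised at B3LYP-D3(BJ)/def2-SVP, comes to 19.5 kcal/mol at B3LYP-D3(BJ)/def2-SVP, 18.3 kcal/mol at B3LYP-D3(BJ)/def2-TZVP, 22.9 kcal/mol at M06-2X/def2-TZVP, 24.6 kcal/mol at ωB97X-D/6-311+G(d,p) and 24.2 kcal/mol at ωB97M-V/def2-TZVP. How does each one stand against the geometry's own level? Take them one at a time. First, from B3LYP-D3(BJ)/def2-SVP to B3LYP-D3(BJ)/def2-TZVP//B3LYP-D3(BJ)/def2-SVP the barrier, counted from the minimum at the reactant end of the path, falls by 1.2 kcal/mol; both barriers are in electronic energy in the gas phase. Next, from B3LYP-D3(BJ)/def2-SVP to M06-2X/def2-TZVP//B3LYP-D3(BJ)/def2-SVP the barrier, counted from the minimum at the reactant end of the path, rises by 3.4 kcal/mol; both barriers are in electronic energy in the gas phase. Then, from B3LYP-D3(BJ)/def2-SVP to ωB97X-D/6-311+G(d,p)//B3LYP-D3(BJ)/def2-SVP the barrier, counted from the minimum at the reactant end of the path, rises by 5.1 kcal/mol; both barriers are in electronic energy in the gas phase.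

What does a continuum around the molecule do to the climb? Take one solvent first, in two models. The barrier, counted from the minimum at the reactant end of the path, moves by 0.7 kcal/mol, which counts as about the same, on the way from the gas phase into a conductor-like polarizable continuum model of toluene, at B3LYP-D3(BJ)/def2-SVP, in electronic energy. The barrier, counted from the minimum at the reactant end of the path, rises by 1.1 kcal/mol on the way from the gas phase into the SMD (solvation model based on density) continuum model of toluene, at B3LYP-D3(BJ)/def2-SVP, in electronic energy. Then take the second solvent, also in two models. The barrier, counted from the minimum at the reactant end of the path, rises by 1.3 kcal/mol on the way from the gas phase into a conductor-like polarizable continuum model of acetonitrile, at B3LYP-D3(BJ)/def2-SVP, in electronic energy. The barrier, counted from the minimum at the reactant end of the path, rises by 1.6 kcal/mol on the way from the gas phase into the SMD (solvation model based on density) continuum model of acetonitrile, at B3LYP-D3(BJ)/def2-SVP, in electronic energy.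

And where does the step lead? The step shows a -9.4 kcal/mol reaction energy in electronic energy between the minima at the two ends of the path at B3LYP-D3(BJ)/def2-SVP in the gas phase. The path has a -4.9 kcal/mol reaction energy in electronic energy between the minima at the two ends of the path at ωB97M-V/def2-TZVP//B3LYP-D3(BJ)/def2-SVP in the gas phase.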